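I start with the drawing: `C=[C:3]=[C:9]([C-:5]=[NH2+:8])[O:6]C>>C=[C:3]=[C:9]=[C:5]([O:6]C)[NH2:8]`. On the left, C9 bears the methoxy group through O6. C9 is doubly bonded to C3, and C3 is doubly bonded to a methylene end. C5 is the other neighbour of C9. C5 carries a formal negative charge, and it is doubly bonded to N8, which carries a formal positive charge and two hydrogens. So C5 has only C9 and N8 as neighbours on the left.

On the right, C5 has three neighbours: C9, N8 and O6. N8 is now a neutral amino group, and its two hydrogens have stayed on it. O6 keeps its methyl group on both sides. C9 has lost its oxygen. The methylene end, C3, C9 and C5 now form a chain of three double bonds. Both formal charges are gone. So I read one group shift: the methoxy group moves from C9 to its neighbour.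

Now the bonds. C5-O6 is the new bond. O6-C9 breaks. C5-N8 drops to a single bond. C5-C9 rises to a double bond. The transition state holds a ring of three of the five labelled atoms, and a bond that changes lies outside that ring.

I fix my terms before any number. The level is B3LYP-D3(BJ)/def2-SVP in the gas phase and the energies are given in electronic energy, unless something else is named; a barrier is counted from the minimum at the reactant end of the path. By bond order is meant the Wiberg bond order in the IAO basis, by charge the IAO charge.

I watch O6 and its two carbons, C5 and C9. At 1% of the stretch of the path in which the bonds change the electronic energy at B3LYP-D3(BJ)/def2-SVP in the gas phase is 13.1 kcal/mol above the minimum at the reactant end of the path, with C5-O6 at 2.32 Å (bond order 0.07), O6-C9 at 1.40 Å (0.95).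

Where does the transition state lie? The transition state comes at 56% of the stretch of the path in which the bonds change. How far have the bond changes come there? Judged by how far the bond changes have come at the transition state, 51% on average (under 40% early, over 60% late), the transition state is central; the per cent of the stretch says where it lies on the way, which is another measure. How high is the barrier? In the calculation the climb comes out as a barrier in electronic energy above the minimum at the reactant end of the path at B3LYP-D3(BJ)/def2-SVP in the gas phase that comes to 52.5 kcal/mol. Next to it stands a barrier in electronic energy above the minimum at the reactant end of the path at ωB97M-V/def2-TZVP//B3LYP-D3(BJ)/def2-SVP in the gas phase that comes to 58.8 kcal/mol. Along the path the bonds change in one stage.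

I go back to C5-O6 and O6-C9. At 100% of the stretch of the path in which the bonds change the electronic energy at B3LYP-D3(BJ)/def2-SVP in the gas phase is 5.6 kcal/mol below the minimum at the reactant end of the path, with C5-O6 at 1.44 Å (bond order 0.93), O6-C9 at 2.21 Å (0.05). At 100% of that stretch the path is not yet at its end: the energy there lies 27.6 kcal/mol above the minimum at the product end of the path. The calculation gives a reaction energy of -33.2 kcal/mol in electronic energy between the minima at the two ends of the path at B3LYP-D3(BJ)/def2-SVP in the gas phase.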